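Let us put the step on the board and read it slowly: `C1CC([C:7]#[N+:6][S-:3])C1.CS[CH:1]=[CH2:9]>>CS[C@@H:1]1[S:3][N:6]=[C:7](C2CCC2)[CH2:9]1`. We start where the forecaster started. The forecaster thought of a dipole closing onto an alkene in one event. As drawn, from left to right, this step is a 1,3-dipolar cycloaddition of a nitrile sulfide to an alkene. Partner A is `[S-:3][N+:6]#[C:7]C1CCC1`, which bears S3, N6 and C7, and partner B is `[CH2:9]=[CH:1]SC`, which bears C1 and C9.

We read the labels together. S3 sits at the end of partner A and is bound to N6, and N6 is bound to C7, which carries the cyclobutyl ring. S3 has the formal negative charge and N6 the formal positive one. Partner B has its methylthio group on C1, and C9 is the bare methylene end. Two bonds form, C7-C9 and S3-C1. C9-C1 drops to a single bond, and C7-N6 is drawn triple in partner A and double in the product. The product as drawn holds a five-membered ring.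

The forecaster reasoned that the methylthio group would make the alkene electron-rich and load its highest occupied orbital onto C9. C9 should then reach for C7 at the carbon end of the dipole. The sulfur end was thought to be more diffuse and less electrophilic, and it was expected to pair with C1. The forecaster expected one interaction to dominate the transition state. It expected C7-C9 to be the shorter contact and S3-C1 to trail it. The forecaster reasoned that S3-C1 should also be intrinsically longer because sulfur is larger. The forecaster judged this dipole reactive and cheap to distort. It expected good orbital matching with the alkene. The forecaster reasoned that an entropic penalty should come on top for bringing two fragments into a cyclic arrangement. Bond formation should be partial and the ring should still be open on the sulfur side. The forecaster concluded that the transition state should be central.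

Now we turn to the calculation. The optimised saddle point has a single imaginary frequency of 314i cm-1. Along the path the bonds change in one stage. Of the stretching of the two forming bonds in the imaginary mode, C7-C9 makes up 84%.

Let us take the carbon side. The optimised structure shows C7-C9 measuring 2.15 Å at the transition state. The forecast of 2.15 Å for C7-C9 was exactly right, which counts as a hit. Then comes C7-C9 measuring 1.52 Å at the product end of the path.

Next on the board is the sulfur side, where we read S3-C1 measuring 3.01 Å at the transition state. The forecast of 2.55 Å for S3-C1 was 0.46 Å too short. The path then reaches S3-C1 measuring 1.86 Å at the product end of the path.

How far have the bonds come? Bond orders are Wiberg bond orders in the IAO basis and charges are IAO charges, at B3LYP-D3(BJ)/def2-SVP. We write up C7-C9 with a bond order of 0.32 at the transition state and S3-C1 with a bond order of 0.19. Beside them go C7-N6 with a bond order of 2.18 and C9-C1 with a bond order of 1.59. C7-C9 has covered 32% of the way to its product bond order, and S3-C1 has covered 20% of the way to its product bond order. On average the two forming bonds stand at 26% of their change in bond order. The blind forecast that the transition state would be central does not hold: the saddle point is early.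

Now the energies. Unless something else is named, an energy here is a free energy (low modes after Grimme, 1 atm) at ωB97M-V/def2-TZVP on geometries from B3LYP-D3(BJ)/def2-SVP in the gas phase, and a barrier is counted from the complex of the two partners. Pulling the saddle point apart into its two partners, we meet 13.2 kcal/mol of electronic energy to distort partner A into its transition-state shape at B3LYP-D3(BJ)/def2-SVP in the gas phase. Beside it stands 3.9 kcal/mol of electronic energy to distort partner B into its transition-state shape at B3LYP-D3(BJ)/def2-SVP in the gas phase. Next to these we write an electronic interaction energy of -16.5 kcal/mol between the two distorted partners at the transition state at B3LYP-D3(BJ)/def2-SVP in the gas phase. The frontier orbitals of the separate partners offer a gap of 5.5 eV from the HOMO of partner B to the LUMO of partner A at B3LYP-D3(BJ)/def2-SVP and a gap of 5.7 eV from the HOMO of partner A to the LUMO of partner B at B3LYP-D3(BJ)/def2-SVP. For the step as a whole we have a reaction energy in free energy (low modes after Grimme, 1 atm) between the minima at the two ends of the path at ωB97M-V/def2-TZVP//B3LYP-D3(BJ)/def2-SVP in the gas phase that comes to -37.5 kcal/mol. On the way there the step has to pass a 16.7 kcal/mol barrier in free energy (low modes after Grimme, 1 atm) above the complex of the two partners at ωB97M-V/def2-TZVP//B3LYP-D3(BJ)/def2-SVP in the gas phase. The blind forecast of 22.0 kcal/mol for the barrier in free energy (low modes after Grimme, 1 atm) above the complex of the two partners at ωB97M-V/def2-TZVP//B3LYP-D3(BJ)/def2-SVP in the gas phase was 5.3 kcal/mol too high.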